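`CC(=O)[C:3]#[N+:1][O-:4].COC[C:2]#[C:5]C`

Let us start with the bonds. C3-C5 forms and O4-C2 forms, and these are the two new bonds of the step. One partner is `CC(=O)[C:3]#[N+:1][O-:4]`: a row of three atoms, C3, N1 and O4, with an acetyl group on C3, a positive formal charge on N1 and a negative one on O4. The other partner is `COC[C:2]#[C:5]C`, an alkyne in which C2 carries the methoxymethyl group and C5 carries a methyl group. We join the ends of the three-atom row to the two alkyne carbons, and a ring closes. In the product `COC[c:2]1[o:4][n:1][c:3](C(C)=O)[c:5]1C` we read a five-membered ring, with the acetyl group still on C3, the methyl group on C5 next to it, and the methoxymethyl group on C2 next to O4. At the transition state the reacting atoms form a ring of five atoms, as we have just drawn it.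

Now we come to what we really want to talk about. How high is the climb to this saddle point? And when we say "the barrier", which number do we mean? One saddle point can carry several numbers, all of them correct, so we fix our convention before we write anything down: the level is ωB97M-V/def2-TZVP//B3LYP-D3(BJ)/def2-SVP in the gas phase and the energies are given in electronic energy, unless something else is named; a barrier is counted from the complex of the two partners. With that fixed, the calculation gives a 17.1 kcal/mol barrier in electronic energy above the complex of the two partners at ωB97M-V/def2-TZVP//B3LYP-D3(BJ)/def2-SVP in the gas phase.

What do other levels make of the same geometries? We keep the structures and change only the way the energy is evaluated; then the barrier in electronic energy above the complex of the two partners in the gas phase, always with the saddle point and the minima on both sides as optimised at B3LYP-D3(BJ)/def2-SVP, comes to 14.9 kcal/mol at B3LYP-D3(BJ)/def2-SVP, 15.5 kcal/mol at B3LYP/6-31G(d), 16.9 kcal/mol at M06-2X/6-31G(d), 18.3 kcal/mol at ωB97X-D/def2-SVP and 17.1 kcal/mol at ωB97M-V/def2-TZVP.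

We can also write each of these as a step away from the geometry's own level. For the nearest relative, going from B3LYP-D3(BJ)/def2-SVP to B3LYP/6-31G(d)//B3LYP-D3(BJ)/def2-SVP, in electronic energy in the gas phase, moves the barrier, counted from the complex of the two partners, by 0.5 kcal/mol, which counts as about the same. Next on the board, going from B3LYP-D3(BJ)/def2-SVP to M06-2X/6-31G(d)//B3LYP-D3(BJ)/def2-SVP, in electronic energy in the gas phase, raises the barrier, counted from the complex of the two partners, by 1.9 kcal/mol. And for the third one, going from B3LYP-D3(BJ)/def2-SVP to ωB97X-D/def2-SVP//B3LYP-D3(BJ)/def2-SVP, in electronic energy in the gas phase, raises the barrier, counted from the complex of the two partners, by 3.4 kcal/mol.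

What remains is the medium. How does the number respond when we put a continuum around the same structures? We have two solvents, each described by two models. Taking toluene to begin with, going from the gas phase to a conductor-like polarizable continuum model of toluene at B3LYP-D3(BJ)/def2-SVP, in electronic energy, moves the barrier, counted from the complex of the two partners, by 0.8 kcal/mol, which counts as about the same. With the other model of toluene, going from the gas phase to the SMD (solvation model based on density) continuum model of toluene at B3LYP-D3(BJ)/def2-SVP, in electronic energy, raises the barrier, counted from the complex of the two partners, by 1.3 kcal/mol. Turning to acetonitrile, going from the gas phase to a conductor-like polarizable continuum model of acetonitrile at B3LYP-D3(BJ)/def2-SVP, in electronic energy, raises the barrier, counted from the complex of the two partners, by 1.5 kcal/mol. And finally, going from the gas phase to the SMD (solvation model based on density) continuum model of acetonitrile at B3LYP-D3(BJ)/def2-SVP, in electronic energy, raises the barrier, counted from the complex of the two partners, by 2.0 kcal/mol.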